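How high is the barrier when an iridium hydride passes its hydrogens to a ketone? You can read the cast straight from the drawing, which pairs a cyclohexylamino indanone with an iridium hydride catalyst: `c1ccc2c(c1)[C@H](NC1CCCCC1)C[C:3]2=[O:6].[IrH+:4]<-1<-2<-3<-45(<-[cH]6[cH-]1[cH]2[cH]4[cH]36)<-[NH2:1]CC[N:5]5S(=O)(=O)c1ccc(C)cc1>>c1ccc2c(c1)[C@H](NC1CCCCC1)C[C@H:3]2[OH:6].[Ir+:4]<-1<-2<-3<-45(<-[cH]6[cH]1[cH]4[cH]2[cH-]63)[N:5](CC[NH:1]5)S(c1ccc(C)cc1)(=O)=O`. Read across, the ketone becomes an alcohol and the hydride complex becomes an amido complex. As drawn, the step is a transfer of two hydrogens, one from iridium and one from nitrogen, to a carbonyl group. In the drawing C3-H4 and O6-H1 form while Ir4-H4 and N1-H1 break. Behind coordinates and energies stands OrbMol v2, which is a neural network potential. In the starting complex Ir4 bears cyclopentadienyl and a tosylated ethylenediamine. The metal also carries H4, and H1 sits on N1. C3 carries O6 as a ketone and belongs to the ring fused to the benzene ring, and the cyclohexylamino group sits on that same ring, at the carbon beyond the ring methylene. The charges drawn on the metal and on its ring cancel, and the complex is neutral. The two molecules lie together as a single complex at the start and at the end. In the arrangement computed, the aromatic ring on C3 faces the ring ligand of Ir4.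

The forecaster was given the drawing, the kind of step, the method and a note on the starting form, but no number. The forecaster took the iridium hydride for a fair donor of hydride. It reasoned that the plain ring ligand pushed less electron density onto the metal than a fully methylated ring, and that the sulfonyl group on N5 drew charge away, which made H4 somewhat less hydridic but steadied the amido product, where N1 could donate into the vacant site. N1-H1 looked acidic and seemed already hydrogen bonded to O6 at the start, an arrangement that organised the transfer cheaply yet also lowered the start. Reduction cost the aryl ketone its conjugation, while the fused ring kept the carbonyl open to attack and the distant cyclohexylamino group seemed an electronic bystander. With hydride leading and proton following in a single concerted but uneven motion, and with nothing around the complex, the forecaster judged the barrier fairly gentle. H4 was pictured still nearer iridium than carbon at the saddle point. The forecaster judged that trading a strong iridium-hydrogen bond for carbon-hydrogen and oxygen-hydrogen bonds, with the alcohol still held to the amido nitrogen, left the step almost thermoneutral and slightly uphill.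

Follow H4 first, on its way from the metal to C3. At the start Ir4-H4 is 1.59 Å, at the transition state 1.90 Å. At the saddle point C3-H4 is 1.26 Å, at the end 1.10 Å. The hydride still bridges metal and carbon at the transition state, nearer to carbon, while the proton is on the move. Then follow H1 on its way from N1 to O6. N1-H1 runs from 1.02 Å at the start to 1.20 Å at the saddle. O6-H1 is 0.97 Å at the end. The saddle-point length of O6-H1 is left out, as the method fixes it less well. At the saddle point the angle N1-H1-O6 comes to 162°. The heavier atoms take part as well, at the ketone and around the metal. O6-C3 runs from 1.22 Å at the start to 1.32 Å in the transition state and to 1.42 Å at the end. At the transition state Ir4-N1 is 2.08 Å; it is 2.13 Å at the start and 1.93 Å at the end. Ir4-N5 stands at 2.08 Å at the saddle, against 2.11 Å at the start and 2.02 Å at the end. Now set the forecast beside these lengths. The guess for C3-H4 at the saddle, 1.55 Å, lay 0.29 Å too long. The forecast of 1.74 Å for Ir4-H4 at the transition state ended up 0.16 Å too short.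

The energies answer the opening question. OrbMol v2 approximates ωB97M-V/def2-TZVPD; a small network trained at that level on like steps corrected the electronic energies. Electronic energies hold no zero-point energy, and a hydrogen moves in this step. Numbers mean gas-phase electronic energy, measured from the starting form. The barrier is a climb of 33.8 kcal/mol to the saddle point. One arrangement and conformer of the partners was followed, and a lower one is not ruled out. The end lies 15.6 kcal/mol above the start, which leaves 18.2 kcal/mol for the reverse step. On the barrier the forecaster gave 10.0 kcal/mol, which is 23.8 kcal/mol too low. On the end minus the start the forecaster offered 3.0 kcal/mol, which is 12.6 kcal/mol too low.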